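Start at the reactant end of the path, before any bond has started to change, and read the whole reaction as drawn: `COc1ccc([C@H:9]([CH:7]=[CH2:3])[S:5][C:2]#[N:6])cc1>>COc1ccc(/[CH:9]=[CH:7]/[CH2:3][N:6]=[C:2]=[S:5])cc1`. The step drawn here, read from left to right, is a [3,3]-sigmatropic rearrangement of an allylic cyanate or thiocyanate to an isocyanate or isothiocyanate.

The starting material is `[CH2:3]=[CH:7][C@H:9]([S:5][C:2]#[N:6])c1ccc(OC)cc1`, an allylic thiocyanate, and the product is `COc1ccc(/[CH:9]=[CH:7]/[CH2:3][N:6]=[C:2]=[S:5])cc1`, an allylic isothiocyanate. I begin with what is attached to what on the left-hand side. C9 is the branched carbon of the allyl unit, and it is a stereocentre as drawn. It carries one hydrogen, a para-methoxyphenyl group, the sulfur S5, and the vinyl group made up of C7 and C3. S5 is bonded to C2, and C2 is triple-bonded to the nitrogen N6, which is the open end of the cyano group. C3 is a terminal methylene carbon with two hydrogens, and C7 has one hydrogen.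

Two bonds change the skeleton. N6-C3 forms, a new bond from the cyano nitrogen to the methylene end of the vinyl group. S5-C9 breaks, and the sulfur comes away from the benzylic carbon. The other four bonds in the reacting chain change their order as drawn. C2-S5 rises to a double bond, N6-C2 drops to a double bond, C7-C3 drops to a single bond, and C9-C7 rises to a double bond.

Now the right-hand side. S5 is the terminal atom, double-bonded to C2, and C2 is double-bonded to N6 as well. C3 is still a methylene carbon with two hydrogens, and it carries N6. C9 keeps its hydrogen and its para-methoxyphenyl group, and it is an alkene carbon, no longer a stereocentre. The new alkene is drawn trans, with the para-methoxyphenyl group at one end and C3 at the other.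

So the one substituent on the reacting atoms, apart from hydrogen, is the para-methoxyphenyl group on C9, with its methoxy group para to the point of attachment. C7 and C3 carry hydrogens alone, and C2, N6 and S5 carry no group at all. At the saddle point the six reacting atoms S5, C2, N6, C3, C7 and C9 form a ring.

At B3LYP-D3(BJ)/def2-SVP in the gas phase: electronic energies, counted from the minimum at the reactant end of the path; a bond's progress is the share made of its change in Wiberg bond order between the path's two ends. 11.0 kcal/mol up to the saddle point, -15.8 kcal/mol from end to end of the path. At the saddle point N6-C3 measures 2.26 Å (bond order 0.23) and S5-C9 measures 2.75 Å (bond order 0.24). The 162 steps of its class, computed alike, have a median of 38% for how far the two forming and breaking bonds have come at the saddle point, and eight of ten lie between 34% and 41%; here it is 48% on the mean: this step lies over the upper end of that span. Cut in two at their median reaction energy, -29.8 kcal/mol, these steps part so: the more downhill half has its saddle points at a median of 36%, the other half at 40%: in this class the bonds have come less far at the saddle points of the more downhill steps; this step is of the less downhill half. Taken class by class, 87 classes computed alike: the classes' saddle points lie at a median of 27% in the third with the most downhill median reaction energies (-107.9 kcal/mol to -31.5 kcal/mol), 39% in the middle third, 51% in the third at the uphill end (-9.5 kcal/mol to +39.7 kcal/mol); this step's class, at -29.8 kcal/mol, belongs to the middle third; for related steps textbooks know this direction, the more downhill the earlier the saddle point, as the Hammond postulate. Within 4 points of the median of this step's class: there lie eight of ten or more of its steps, and so much a next step of the class has to allow for; less far the more downhill that next step is. On the same geometries the more reliable ωB97M-V/def2-TZVP gives this step a barrier of 21.9 kcal/mol. On the same geometries ωB97M-V/def2-TZVP puts this step's reaction energy about 9 kcal/mol higher than B3LYP-D3(BJ)/def2-SVP does, which would make it about -7 kcal/mol. At ωB97M-V/def2-TZVP the median reaction energy for this step's class would be about -24 kcal/mol in place of -29.8 kcal/mol.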